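Let us put the step on the board as drawn: `[C@@H]1(CO)[C@@H](O)[C@](O)(C)[C@@H](O1)c1ccc2n1ncnc2/[NH+:4]=[C:5](\C)c1ccc(cc1)F.c1[nH:7][c:6]([cH:3]c1)C.[O-]P(Oc1ccccc1)(=O)Oc1ccccc1>>[NH:4]([C@:5]([C@H:3]1C=C[NH+:7]=[C:6]1C)(C)c1ccc(cc1)F)c1ncnn2c(ccc21)[C@@H]1O[C@@H]([C@@H](O)[C@]1(O)C)CO.c1cc(OP(=O)([O-])Oc2ccccc2)ccc1`. Now we look at the groups around the reacting atoms. C5 carries a methyl group and a fluorophenyl ring, and it is double-bonded to N4. N4 carries a hydrogen, the formal positive charge and a fused ring system. In the pyrrole ring, C3 is a ring carbon that bears a hydrogen. Its neighbour C6 bears the methyl group and is bonded to N7. The diphenyl phosphate appears unchanged on both sides of the arrow. In kind, the step is an addition of an indole or pyrrole to an iminium ion, with a phosphate beside both.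

What has to change? One bond forms, C5-C3, and C5 becomes a quaternary carbon. In the product C5-N4 becomes a single bond, C3-C6 drops to a single bond and C6-N7 becomes a double bond, with the formal positive charge on N7.

What should that cost? The forecaster reasoned that building a quaternary centre at C5 would raise the barrier. It thought that the aryl ring and the amine nitrogen would stabilise the cation at C5. It reasoned that the phosphate would damp the electrophilicity of C5 through its contact with the N4 proton. The forecaster argued that attack through C3 should be less favourable than attack through the alpha carbon, and it expected the pyrrole ring to pay for its lost aromatic character. The forecaster reasoned that the methyl group on C6 should stabilise the new iminium unit, and that pyrrole should be a strong carbon nucleophile. The forecaster expected a step close to thermoneutral or uphill, and it reasoned that this would mean a fairly late transition state. The forecaster expected a forming C5-C3 bond inside the contact distance, and it expected a moderate barrier.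

Now we turn to the transition state. The Wiberg bond orders come from GFN2-xTB. The saddle point shows C5-C3 at 2.19 Å in the transition state, with C5-C3 with a bond order of 0.31. Around it we read C5-N4 with a bond order of 1.32, C3-C6 with a bond order of 1.26 and C6-N7 with a bond order of 1.40. As for the length of the new bond, the guess of 2.10 Å for C5-C3 came out 0.09 Å too short. The product side has C5-C3 at 1.58 Å at the end of the path.

How high is the climb? Gas-phase electronic energy is meant, counted from the path's first minimum, where nothing else is named; at the start of the path the molecules form one complex. OrbMol v2 (a neural network potential) yielded both energies and geometries. The step comes out with a barrier of 14.2 kcal/mol. Where does the step finish? The calculation reports a 3.4 kcal/mol reaction energy between the two end minima, with the products still together as an ion pair. On the height of the climb, the blind guess of 17.0 kcal/mol for the barrier turned out 2.8 kcal/mol too high. A single starting conformer underlies the barrier. The potential approximates ωB97M-V in def2-TZVPD. The energy of the saddle point was raised by four tenths of a kcal/mol, to match DFT on related steps.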